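Question: given `O=[N+]([O-])/[CH:3]=[CH:8]/[CH:4]=[CH2:5].O=[N+]([O-])[C:6]#[C:2]C(F)(F)F>>O=[N+]([O-])[C@@H:3]1[CH:8]=[CH:4][CH2:5][C:6]([N+](=O)[O-])=[C:2]1C(F)(F)F`, which bonds between the labelled atoms change in this step, and how high is its barrier?

C5-C6 and C3-C2 have to be made, and the drawing asks for no bond to be broken outright. As drawn, from left to right, this step is a Diels-Alder reaction with an alkyne as the dienophile. The diene `[CH2:5]=[CH:4]/[CH:8]=[CH:3]/[N+](=O)[O-]` is an open chain of four carbons, C3, C8, C4 and C5, with double bonds C3-C8 and C4-C5 joined through the single bond C8-C4. The two ends of that chain are the atoms that react: C5 is a methylene end with two hydrogens, and C3 carries one hydrogen and a nitro group. The alkyne `O=[N+]([O-])[C:6]#[C:2]C(F)(F)F` has the triple bond C6-C2, and both of its carbons are substituted: C6 carries a nitro group and C2 a trifluoromethyl group. C5 meets C6 and C3 meets C2, which places the nitro-bearing carbon of the alkyne on the methylene end of the diene. C3-C8 and C4-C5 each drop to a single bond, C8-C4 rises to a double bond, and C6-C2 drops to a double bond. The product `O=[N+]([O-])[C:6]1=[C:2](C(F)(F)F)[C@H:3]([N+](=O)[O-])[CH:8]=[CH:4][CH2:5]1` holds a new six-membered ring of carbon atoms, and C3 in it is a stereocentre, bonded to C2, C8, its nitro group and its hydrogen.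

Counted from the separated molecules: electronic energies, gas phase, geometries from B3LYP-D3(BJ)/def2-SVP throughout. The barrier of this step: 14.2 kcal/mol at M06-2X/def2-TZVP; 14.1 kcal/mol at ωB97M-V/def2-TZVP; the move, -0.1 kcal/mol. The median move among 377 steps of its class computed alike is +0.2 kcal/mol; eight of ten moves range from -0.3 kcal/mol to +0.7 kcal/mol: this step lies inside that span. The class's median move, +0.2 kcal/mol, is slight, and the allowance is what counts; the barrier at ωB97M-V/def2-TZVP of a next step computed alike is estimated by its barrier at M06-2X/def2-TZVP with the class's median added, give or take 0.5 kcal/mol: no fewer than eight of ten counted steps lay within the allowance. With nothing added this step's barriers at M06-2X/def2-TZVP and at ωB97M-V/def2-TZVP lie 0.1 kcal/mol apart; once the median is added the distance is 0.3 kcal/mol (the sum: 14.4 kcal/mol): within the allowance; here the barrier at M06-2X/def2-TZVP taken as it is lies nearer than the sum. This step belongs to the 377 steps counted.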